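In `[H]/N=[C:8](\C)[CH2:6]/[N:9]=[CH:1]/C>>[H]/N=[C:8](C)/[N+:9](=[CH:1]\C)[CH2-:6]` the bond to be made is C8-N9 and the bond to be broken is C6-C8. The class of this step gathers steps that start from one molecule, drawn from two public data sets and recomputed alike, in each of which, as here, a carbon-nitrogen bond forms and a carbon-carbon bond breaks. Of a structure only the changing bonds, and which of them have an atom in common, decide on membership; 10 non-hydrogen atoms is the largest member's size.

What is the reactant? It is an open chain with two carbon-nitrogen double bonds and a methylene group, C6, between them. One double bond runs from C8 to a nitrogen that carries one hydrogen; the other joins N9 to C1.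

What sits at the reacting atoms? C8 bears a methyl group beside that double bond, and C6 bears two hydrogens. N9 bears no hydrogen, only its bonds to C6 and C1. C1 bears one hydrogen and a methyl group.

Where does the bonded carbon go? C6 and N9 are neighbours in the reactant, and C8 passes from the one to the other, taking its methyl group and its double bond to nitrogen along. At the saddle point C6, C8 and N9 form a three-membered ring, and C1 lies outside it.

What is new in the product? C8 now bears N9 in place of C6. N9 bears C8, C6 and C1 and a formal positive charge, and C6, with its two hydrogens and its bond to N9, bears a formal negative charge.

Electronic energies in the gas phase, barriers from the minimum at the reactant end of the path; both levels on geometries from B3LYP-D3(BJ)/def2-SVP. +5.0 kcal/mol: by so much this step's barrier moves from B3LYP-D3(BJ)/def2-SVP, 66.5 kcal/mol, to ωB97M-V/def2-TZVP, 71.5 kcal/mol. In its class, 297 steps computed alike, the same change comes to -1.9 kcal/mol in the median and to between -5.2 kcal/mol and +5.7 kcal/mol in eight of ten: this step lies inside that span. The class moves by -1.9 kcal/mol in the median, by less than its allowance; on a single step the median may help or not; for a next step of this class computed alike, add the class's median to its barrier at B3LYP-D3(BJ)/def2-SVP and allow 7.6 kcal/mol either way for the barrier at ωB97M-V/def2-TZVP: eight of ten or more of the counted steps lay inside. With nothing added this step's barriers at B3LYP-D3(BJ)/def2-SVP and at ωB97M-V/def2-TZVP lie 5.0 kcal/mol apart; adding the median gives 64.6 kcal/mol and leaves 6.9 kcal/mol: within the allowance; on this step the median added makes the miss larger, not smaller. The 297 steps counted include this step.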